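What could the forecaster see, and what was hidden? It had the drawn structures, the list of bonds that change, the method and the medium, and the questions asked. It had no energy, no distance and no bond order from any calculation.

What do the structures say by themselves? The reactant is `O=[C:2]=[CH:7][CH:6](O)[CH:5](O)O` and the product is `O=[C:2](/[CH:7]=[CH:6]\O)[CH:5](O)O`. C5 bears two hydroxyl groups, C6 bears one, and C2 is doubly bonded both to an oxygen and to C7. Between the two drawings C5-C6 breaks and C5-C2 forms. C2-C7 drops to a single bond, and C6-C7 rises to a double bond. C5, C6, C7 and C2 are the four reacting atoms, so the transition state contains a ring of four atoms.

What did the forecaster make of this? The forecaster pictured a saturated carbon group that would have to bridge its old and its new partner at once. It reasoned that both partial bonds would be stretched and weak in such an arrangement, and that overlap would be poor. The forecaster judged that the polar groups at either side should ease this cost somewhat, and it expected the barrier to stay demanding all the same. It thought that the migrating carbon would be shared almost evenly between the two partners, so the two partial bonds should come out close in length. The forecaster expected the forming bond to be the slightly shorter of the two. To the forecaster a bridged structure of this kind should stand in the middle between the two sides, so it guessed a central transition state.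

What has to be known about the geometry at the saddle point? The two distances to C5 are the thing to ask for, and the calculation gives 2.30 Å for C5-C6 and 2.25 Å for C5-C2 at the transition state.

How far has each bond changed there? That question needs a definition: charges are IAO charges and bond orders are Wiberg bond orders in the IAO basis, at B3LYP-D3(BJ)/def2-SVP on the data set's geometries. With it, the calculation gives C5-C6 with a bond order of 0.31 at the transition state and C5-C2 with a bond order of 0.33. The two bonds of the carbon chain appear as C2-C7 with a bond order of 1.54 and C6-C7 with a bond order of 1.15. Expressed as shares of the change: C5-C6 stands at 67% of its change in bond order, and C5-C2 stands at 35% of its change in bond order. For the pair as a whole, on average the two forming and breaking bonds stand at 51% of their change in bond order.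

How high does the saddle point stand? Before any energy is named, a convention has to be fixed: unless something else is named, an energy here is an electronic energy at B3LYP-D3/TZVP in the gas phase, and a barrier is counted from the reactant as the data set optimised it on its own. The RGD1 data set gives the energies, at B3LYP-D3/TZVP; ours, on the set's geometries, are the bond orders and charges, at B3LYP-D3(BJ)/def2-SVP; the set assigned the saddle point to this reaction with a trained classifier, and it reports no path followed from it at a DFT level. The data set lists this step in the opposite direction: the side told here as the reactant is the one that it lists as the product, and the barrier told here is counted from the data set's own energies of the saddle point and of that side. For the climb the calculation gives a barrier of 64.0 kcal/mol in electronic energy at B3LYP-D3/TZVP in the gas phase (above the reactant as the data set optimised it on its own). What separates the two sides? The calculation gives a reaction energy of -5.6 kcal/mol in electronic energy at B3LYP-D3/TZVP in the gas phase (between the molecules of the two sides, each as the data set optimised it on its own). For the way back it gives a 69.6 kcal/mol reverse barrier in electronic energy at B3LYP-D3/TZVP in the gas phase (above the product as the data set optimised it on its own).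

What became of each item? On the breaking bond: the blind forecast of 2.20 Å for C5-C6 at the transition state is 0.10 Å shorter than the calculated value and counts as a hit. On the forming bond: the forecast of 2.15 Å for C5-C2 is 0.10 Å shorter than the calculated value and counts as a hit. On the position of the saddle point: the blind forecast that the transition state would be central holds: this is a central transition state. On the height: the blind forecast of 45.0 kcal/mol for the barrier in electronic energy at B3LYP-D3/TZVP in the gas phase (above the reactant as the data set optimised it on its own) lies 19.0 kcal/mol under the calculated value.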